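Notes to self, starting at the reactant end of the path, with every bond still as drawn on the left: `C/[C:4](C1CC1)=[S+:9]\[O-:8].C[C:6]#[C:5]Br>>C[C@@:4]1(C2CC2)[S:9][O:8][C:5](Br)=[C:6]1C`.

As drawn, from left to right, this step is a 1,3-dipolar cycloaddition of a sulfine (a thiocarbonyl oxide) to an alkyne.

Going through the left side atom by atom. C4 carries a methyl group and a cyclopropyl ring and is double-bonded to S9. S9 holds the formal positive charge and is bonded to O8, which holds the formal negative charge. In the other partner, C6 carries a methyl group, C5 carries the bromine, and C6-C5 is a triple bond.

Now the right side. Two bonds form: C4-C6 and O8-C5. The ring in the product has five atoms, in the order C4, S9, O8, C5, C6. C4-S9 drops to a single bond, and C6-C5 is drawn as a double bond. The formal charges are gone. C4 now carries four different groups: S9, C6, the methyl group and the cyclopropyl ring. The bromine stays on C5 and the methyl group stays on C6. Every atom of both partners turns up in the one product molecule.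

Still open: where the transition state lies, how high the barrier is, and what the step releases overall.

For the energies, barriers are counted from the complex of the two partners; unless something else is named they are given in electronic energy, in the gas phase, at B3LYP-D3(BJ)/def2-SVP. For the bonds, bond orders are Wiberg bond orders in the IAO basis and charges are IAO charges.

The atoms to watch are C4 and C6 on one side, O8 and C5 on the other: at 3% of the stretch of the path in which the bonds change the electronic energy at B3LYP-D3(BJ)/def2-SVP in the gas phase is 14.0 kcal/mol above the complex of the two partners, with C4-C6 at 2.70 Å (bond order 0.05), O8-C5 at 2.51 Å (0.07).

Where on this path does the transition state lie?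

The transition state comes at 37% of the stretch of the path in which the bonds change. Judged by how far the bond changes have come, the transition state is early.

And how high is the barrier?

The calculation finds a 22.2 kcal/mol barrier in electronic energy above the complex of the two partners at B3LYP-D3(BJ)/def2-SVP in the gas phase. Right beside that comes a 30.1 kcal/mol barrier in electronic energy above the complex of the two partners at ωB97M-V/def2-TZVP//B3LYP-D3(BJ)/def2-SVP in the gas phase.

The path has a single stage.

Back to C4-C6 and O8-C5: at 96% of the stretch of the path in which the bonds change the electronic energy at B3LYP-D3(BJ)/def2-SVP in the gas phase is 31.1 kcal/mol below the complex of the two partners, with C4-C6 at 1.71 Å (bond order 0.89), O8-C5 at 1.42 Å (1.00).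

The point at 96% of that stretch is not the path's end: its energy stands 24.4 kcal/mol above the minimum at the product end of the path. The step has a -55.5 kcal/mol reaction energy in electronic energy between the minima at the two ends of the path at B3LYP-D3(BJ)/def2-SVP in the gas phase. The def2-SVP basis is too small for the bonds of oxidised sulfur. On the same geometries the more reliable ωB97M-V/def2-TZVP gives this step a reaction energy of -47.8 kcal/mol.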